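Which bonds change when this ring with three nitrogen atoms meets this alkene, and what does the calculation make of the barrier?

Let us start with what sits on the reacting atoms in the drawing: `[cH:5]1[cH:2][n:4][n:8][cH:10][n:6]1.C[Si](C)(C)[C:1](C)=[CH2:3]>>C[Si](C)(C)[C@@:1]1(C)[C@H:10]2[N:8]=[N:4][C@H:2]([CH:5]=[N:6]2)[CH2:3]1`. The step drawn here, read from left to right, is a Diels-Alder reaction of an azine with an alkene.

The azine `[cH:5]1[cH:2][n:4][n:8][cH:10][n:6]1` is a six-membered ring of three carbons and three nitrogens. C2, C5 and C10 each carry one hydrogen, and N4, N8 and N6 carry no substituent. N4 and N8 are neighbours, C2 is bonded to N4, C10 is bonded to N8, and N6 lies between C10 and C5. Along the ring, C2 and C10 are separated by two atoms on either side: N4 and N8 on one, C5 and N6 on the other. Those two carbons are the reacting atoms of the azine.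

In the alkene `[CH2:3]=[C:1](C)[Si](C)(C)C`, C3 is a methylene end with two hydrogens. C1 is the substituted end: it bears a methyl group and a trimethylsilyl group, attached through silicon, and has no hydrogen.

Two bonds form: C2-C3 joins the methylene end to the azine, and C10-C1 joins the substituted end to the carbon between N8 and N6. C3-C1 drops to a single bond. Inside the azine ring, N4-N8 rises to a double bond and C5-N6 rises to a double bond, while C2-N4, N8-C10, C5-C2 and C10-N6 each drop to a single bond.

In the product `C[C@@:1]1([Si](C)(C)C)[CH2:3][C@H:2]2[CH:5]=[N:6][C@@H:10]1[N:8]=[N:4]2`, C2 and C10 are linked by three two-atom bridges: N4 and N8, C5 and N6, and the new pair C3 and C1. C2 and C10 each keep their hydrogen, and C1 keeps its methyl and trimethylsilyl groups.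

The geometries come from B3LYP-D3(BJ)/def2-SVP; the barriers, electronic energies in the gas phase, count from the separated molecules. At B3LYP-D3(BJ)/def2-SVP this step's barrier is 13.0 kcal/mol, at B3LYP-D3(BJ)/def2-TZVP 18.0 kcal/mol: a move by +5.0 kcal/mol. In its class, 221 steps computed alike, the same change comes to +4.3 kcal/mol in the median and to between +3.6 kcal/mol and +5.5 kcal/mol in eight of ten: this step lies inside that span. What to allow for on a next step of this class computed alike: 1.2 kcal/mol around the barrier at B3LYP-D3(BJ)/def2-SVP with the class's median added, as in eight of ten or more of these steps. On this step itself 13.0 kcal/mol with the median added gives 17.3 kcal/mol, 0.7 kcal/mol from the 18.0 kcal/mol at B3LYP-D3(BJ)/def2-TZVP: within that allowance.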